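Start with the two partners as drawn. The azide `FC(F)(F)c1ccc([N:3]=[N+:9]=[N-:7])cc1` carries its aryl ring, with a trifluoromethyl group on it, at N3; N9 stands in the middle of the chain and N7 is the bare end nitrogen. The cis alkene `C/[CH:4]=[CH:8]\CC#N` has a methyl group on C4 and a cyanomethyl arm on C8, with the cyano group one carbon away from the double bond. Either end of the azide can reach either alkene carbon, so there are two ways to close a five-membered ring.

Path 1 is drawn as `FC(F)(F)c1ccc([N:3]=[N+:9]=[N-:7])cc1.C/[CH:4]=[CH:8]\CC#N>>C[C@H:4]1[N:3](c2ccc(C(F)(F)F)cc2)[N:9]=[N:7][C@H:8]1CC#N`. Here N3-C4 forms and N7-C8 forms, and the aryl-bearing N3 ends up bonded to the carbon with the methyl group. Path 2 is drawn as `FC(F)(F)c1ccc([N:3]=[N+:9]=[N-:7])cc1.C/[CH:4]=[CH:8]\CC#N>>C[C@H:4]1[N:7]=[N:9][N:3](c2ccc(C(F)(F)F)cc2)[C@H:8]1CC#N`. Here N3-C8 forms and N7-C4 forms, and the aryl-bearing N3 ends up bonded to the carbon with the cyanomethyl arm. On both paths the double bond between C4 and C8 drops to a single bond, as does that between N3 and N9.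

From these drawings the forecaster reasoned that the electronic bias between the two orientations would be small. It thought that the size of the groups would decide the outcome. The forecaster judged that the methyl group on C4 was smaller than the cyanomethyl group on C8. The aryl ring on N3 would stand close to whichever carbon N3 bonded to. The forecaster expected that path 2 would push the aryl ring against the cyanomethyl arm, and that this would raise its barrier. The forecaster expected that path 1 would have the lower barrier and guessed a figure for the gap.

Unless the sentence names something else, read every energy as electronic energy at ωB97M-V/def2-TZVP on geometries from B3LYP-D3(BJ)/def2-SVP in the gas phase and every barrier as measured from the separated molecules. The blind forecast that path 1 would have the lower barrier holds: the barrier in electronic energy above the separated molecules at ωB97M-V/def2-TZVP//B3LYP-D3(BJ)/def2-SVP in the gas phase on path 2, 19.0 kcal/mol, is higher than that on path 1, 17.7 kcal/mol. On the size of the difference, the blind forecast of 1.5 kcal/mol for the gap by which path 1 would lie below the other, both barriers taken in electronic energy above the separated molecules at ωB97M-V/def2-TZVP//B3LYP-D3(BJ)/def2-SVP in the gas phase, came out 0.2 kcal/mol too large, which counts as a hit.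

Now for the transition states themselves, where the reacting atoms form a ring of five atoms on each path. By bond order is meant the Wiberg bond order in the IAO basis, at B3LYP-D3(BJ)/def2-SVP. One saddle point shows 2.18 Å for N3-C4 and 2.09 Å for N7-C8 at the transition state of path 1. N3-C4 stands at 33% of its change in bond order, and N7-C8 stands at 40% of its change in bond order. The other saddle point shows 2.19 Å for N3-C8 and 2.07 Å for N7-C4 at the transition state of path 2. N3-C8 stands at 32% of its change in bond order, and N7-C4 stands at 40% of its change in bond order. The transition state is early in both paths.

Setting the two barriers side by side, path 1 is favoured over path 2, of the paths computed, and the barrier in electronic energy above the separated molecules at ωB97M-V/def2-TZVP//B3LYP-D3(BJ)/def2-SVP in the gas phase of path 1 lies 1.3 kcal/mol below that of path 2.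

The two saddle points can also be read bond by bond. N3-C4 at the transition state of path 1, 2.18 Å, is longer than N7-C8, 2.09 Å. On the other route, N7-C4 at the transition state of path 2, 2.07 Å, is shorter than N3-C8, 2.19 Å.

The two products come next. The reaction energy in electronic energy between the separate, relaxed molecules of the two sides at ωB97M-V/def2-TZVP//B3LYP-D3(BJ)/def2-SVP in the gas phase on path 2, -32.2 kcal/mol, and that on path 1, -32.8 kcal/mol, are about the same.

Finally, on the barriers once again, the barrier in electronic energy above the separated molecules at B3LYP-D3(BJ)/def2-SVP in the gas phase on path 2, 12.2 kcal/mol, is higher than that on path 1, 11.1 kcal/mol.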